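Take the bonds to be made and broken straight from the labels of `COC(=O)[C:2]#[N+:6][N-:7]C.Fc1ccc([C:8]#[CH:9])cc1>>COC(=O)[c:2]1[n:6][n:7](C)[cH:9][c:8]1-c1ccc(F)cc1`: C2-C8 forms and N7-C9 forms, and no bond breaks outright.

As drawn, from left to right, this step is a 1,3-dipolar cycloaddition of a nitrile imine to an alkyne.

What are you looking at on the left? In the first molecule, C2 is triple-bonded to N6, which carries a formal positive charge, and N6 is singly bonded to N7, which carries a formal negative charge. C2 bears a methyl ester group, and N7 bears a methyl group. The second molecule is a terminal alkyne: C8 bears a para-fluorophenyl ring, and C9 bears one hydrogen.

Which end meets which? The ester-bearing carbon C2 meets the aryl-bearing carbon C8, and the methylated nitrogen N7 meets C9, the carbon with the hydrogen.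

And what about the two triple bonds? C2-N6 and C8-C9 are both triple as drawn on the left. Draw the product with localised bonds and you will see that each of them is a double bond there.

What do you get in the end? The product is a pyrazole, a five-membered ring with two adjacent nitrogens and no formal charges. In this ring, the ester group and the aryl group stand on neighbouring carbons.

Barriers are told in electronic energy, at B3LYP-D3(BJ)/def2-SVP; barriers are heights above the separated molecules; a solvent model enters by single points alone, on the geometries optimised in the gas phase.

This step's barrier stands at 4.1 kcal/mol in the gas phase and at 5.2 kcal/mol in a conductor-like polarizable continuum model of toluene, a shift of +1.1 kcal/mol with the change of medium.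

Taking the 341 counted steps of the class together, the shift of the barrier has +1.2 kcal/mol as its median and +0.8 kcal/mol to +1.7 kcal/mol as the span of eight in ten; this step, itself counted, lies within that span.

For a further step that belongs to this class, add 1.2 kcal/mol to the value in the gas phase, and the result estimates that step's barrier in the conductor-like model of toluene, plus or minus 0.5 kcal/mol, the farthest that the span runs from its median; no error of a continuum model is in that margin, only the spread of the shift.

For the step at hand, 4.1 kcal/mol plus 1.2 kcal/mol gives 5.3 kcal/mol, and the calculation in the conductor-like model of toluene has 5.2 kcal/mol, a distance of 0.1 kcal/mol, inside the margin; without the 1.2 kcal/mol of the rule the gap is 1.1 kcal/mol.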